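What has to change in `c1ccc([C:2]([CH2:7][O:1][CH:3]=[CH2:9])=[CH2:6])nc1>>c1ccc([C:2](=[CH2:7])[CH2:6][CH2:9][CH:3]=[O:1])nc1`, and how high is the barrier to that change?

One bond is made and one is broken: C9-C6 forms and O1-C7 breaks. To see how those two bonds belong together, walk along the reactant, `[CH2:9]=[CH:3][O:1][CH2:7][C:2](=[CH2:6])c1ccccn1`. C9 is the terminal methylene carbon of the vinyl group, and it is double-bonded to C3. C3 carries O1, and O1 is joined to C7, a methylene carbon. C7 is joined to C2, and C2 is double-bonded to another terminal methylene carbon, C6. C2 also carries the pyridine ring, through the ring carbon next to the nitrogen. That gives a chain of six atoms, C9, C3, O1, C7, C2 and C6, with a double bond at each end of it.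

Now look at what the two main changes do to this chain. The new bond joins its two end atoms, C9 and C6, and the broken bond is its central link, O1-C7. The other four bonds of the chain have to adjust. On the oxygen side, C3-O1 rises to a double bond and C9-C3 drops to a single bond. On the other side, C7-C2 rises to a double bond and C2-C6 drops to a single bond. Each double bond has therefore moved one position along the chain.

Read the product, `[CH2:7]=[C:2]([CH2:6][CH2:9][CH:3]=[O:1])c1ccccn1`, from its oxygen. O1 and C3 now form an aldehyde group, C9 and C6 form a two-carbon link from C3 to C2, and C2 bears the pyridine ring and the terminal methylene carbon C7. Nothing joins the molecule and nothing leaves it, so the step is a rearrangement. At the saddle point the six reacting atoms form a ring, and the calculation gives that ring the shape of a boat.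

No structure was relaxed in a solvent: each number there rests on single points at the gas-phase geometries and is set against the gas phase; energies are electronic, at B3LYP-D3(BJ)/def2-SVP, the barrier counted from the minimum at the reactant end of the path; 0.5 kcal/mol or less counts as about the same. For this rearrangement the calculation gives a barrier of 30.0 kcal/mol in the gas phase. In acetonitrile the conductor-like model lowers the barrier by 1.2 kcal/mol and SMD lowers it by 1.3 kcal/mol. In toluene the conductor-like model lowers the barrier by 0.6 kcal/mol and SMD lowers it by 1.0 kcal/mol. Acetonitrile leaves the barrier 0.6 kcal/mol below where toluene leaves it, both in the conductor-like model. By charge is meant the IAO charge. The labelled atoms are the six chain atoms C9, C3, O1, C7, C2 and C6, and at them C9-C6 forms, O1-C7 breaks, C3-O1 and C7-C2 rise to double bonds, and C9-C3 and C2-C6 drop to single bonds. Signs aside, the labelled atoms bear 0.15 e more charge at the transition state than at the reactant end of the path. In every 100 steps computed alike whose labelled atoms bear over 0.10 e more charge, signs aside, at the transition state, acetonitrile in the conductor-like model lowers the barrier in 64, raises it in 16 and leaves it about the same in 20: this step belongs to the 64 with the lower barrier; in SMD acetonitrile lowers this step's barrier.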